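`O=C[C@]1(c2ccccc2)C[C@H:5]2[CH:8]=[CH:6][C@@H:3]1[C:9](=O)[O:4]2>>O=[C:9]=[O:4].O=C[C@]1(c2ccccc2)C[CH:5]=[CH:8][CH:6]=[CH:3]1`

`O=C[C@@]1(Cl)C[C@@H:5]2[CH:8]=[CH:6][C@H:3]1[C:9](=O)[O:4]2>>O=[C:9]=[O:4].O=C[C@@]1(Cl)C[CH:5]=[CH:8][CH:6]=[CH:3]1`

Each of the two reactions drawn here, read from left to right, is a retro-Diels-Alder loss of carbon dioxide from the bicyclic adduct of a 2-pyrone and an alkene.

One swap separates the two: the phenyl member carries a phenyl ring where the chloro member carries a chlorine atom. Each starting molecule is a bridged bicycle with C3 and C5 as its bridgeheads. Three bridges of two atoms each run between them. One is C6 and C8, joined by a double bond. One is C9 and O4, a ring ester with its carbonyl on C9. The third is a methylene carbon attached to C5, plus an unlabelled carbon attached to C3. That unlabelled carbon holds a formyl group and the swapped group.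

In both reactions two bonds break, C3-C9 and C5-O4, and no bond forms between atoms that were apart. C3-C6 rises to a double bond. C8-C5 rises to a double bond. C6-C8 drops to a single bond. O4-C9 rises to a double bond.

The swapped group therefore stands on a carbon that is itself outside this list of bonds, directly next to C3, one end of the breaking C3-C9 bond. From that carbon, the path to C5 runs through the methylene.

The products are carbon dioxide and a cyclohexadiene, a six-membered ring that keeps the formyl group and the phenyl or chlorine substituent on the same carbon.

A gap is called only where it is larger than 1.0 kcal/mol; the barriers are given in electronic energy, all of them at B3LYP-D3(BJ)/def2-SVP; both media use one set of geometries, optimised in the gas phase; the two barriers have the same kind of zero: the reactant at its lowest located minimum.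

The barriers in the gas phase are 31.4 kcal/mol for the phenyl member and 30.4 kcal/mol for the chloro member; with 1.0 kcal/mol between the two, the barriers are too close to call.

In a conductor-like polarizable continuum model of toluene one finds a barrier of 30.4 kcal/mol for the phenyl member and of 29.3 kcal/mol for the chloro member; between the two lies a gap of 1.1 kcal/mol, the chloro member being the lower.

The change from the gas phase to the conductor-like model of toluene moves the phenyl member's barrier by -1.0 kcal/mol and the chloro member's by -1.1 kcal/mol; with its sign, as the chloro member's barrier less the phenyl member's, the gap reads -1.0 kcal/mol and then -1.1 kcal/mol: a move of 0.1 kcal/mol.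

For the 115 pairs counted in this class, which 117 reactions make up, by size, the median move is 1.0 kcal/mol for a barrier and 0.2 kcal/mol for a gap, and eight gaps of ten move by 0.3 kcal/mol or less; of the 26 pairs whose gap is called in the gas phase, the order in the conductor-like model of toluene is the same in 25, the reverse in none and too close to call in 1; this pair is among those counted.

For a further pair of this class, what the gap is in the gas phase serves as the estimate in the conductor-like model of toluene, and eight of ten stay within 0.3 kcal/mol of that; a single barrier is another matter: its median move, 1.0 kcal/mol, is at least twice the gap's, 0.2 kcal/mol; none of these numbers says how accurate the continuum model is.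

This pair's own move of the gap, 0.1 kcal/mol, lies within the 0.3 kcal/mol that covers eight cases of ten; and an order that cannot be called in the gas phase is called in the conductor-like model of toluene: the lower barrier is the chloro member's.

How often such an estimate holds was counted on some computed cases of the class; for further cases it may hold less often.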